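Look first at what sits on the atoms that will react. In `[CH2:6]=[CH:7][C:4](=[CH2:8])Cl` a chlorine sits on C4, which is bonded to the methylene end C8 and to C7, and C7 carries the other methylene end C6. In `[O:2]=[CH:3]Cc1cccc(F)c1` the aldehyde carbon C3 carries the oxygen O2, a hydrogen and a methylene group, and that methylene group leads to a benzene ring bearing a fluorine. You can now read the step as drawn: `Cl[C:4]([CH:7]=[CH2:6])=[CH2:8].Fc1cccc(C[CH:3]=[O:2])c1>>Fc1cccc(C[C@@H:3]2[CH2:8][C:4](Cl)=[CH:7][CH2:6][O:2]2)c1`. As drawn, from left to right, this step is a hetero-Diels-Alder reaction of a diene with a heterodienophile.

What changes? C8-C3 forms and C6-O2 forms, so a six-membered ring closes. C4-C7 rises to a double bond. C3-O2, C4-C8 and C6-C7 each drop to a single bond. At the saddle point the reacting atoms form a ring of six, in the endo arrangement.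

How high should the climb be? The forecaster reasoned that a neutral aldehyde would be a poor partner for this diene. It thought the strong carbon-oxygen double bond would resist easy overlap. The forecaster argued that the chlorine would weaken the donor character of the diene. You would then expect a climb above that of an all-carbon cycloaddition. For the overall energy change, the forecaster reasoned that trading pi bonds for sigma bonds and a ring would release energy, but it expected less release than in all-carbon cases.

Now fix the convention: unless something else is named, barriers are counted from the separated molecules and given in electronic energy, in the gas phase, at ωB97M-V/def2-TZVP//B3LYP-D3(BJ)/def2-SVP. For the bare electronic energy, the calculation gives a barrier of 23.2 kcal/mol above the separated molecules, in electronic energy at ωB97M-V/def2-TZVP//B3LYP-D3(BJ)/def2-SVP in the gas phase. The blind forecast of 28.0 kcal/mol for the barrier in electronic energy above the separated molecules at ωB97M-V/def2-TZVP//B3LYP-D3(BJ)/def2-SVP in the gas phase came out 4.8 kcal/mol too high.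

What comes next on the ladder of energies? Next stands a barrier of 25.3 kcal/mol above the separated molecules, in electronic energy with zero-point energy at ωB97M-V/def2-TZVP//B3LYP-D3(BJ)/def2-SVP in the gas phase. What is the enthalpy of activation? It is the heat taken up at constant pressure on going from the reactants to the transition state. For this step you read a barrier of 24.3 kcal/mol above the separated molecules, in enthalpy at ωB97M-V/def2-TZVP//B3LYP-D3(BJ)/def2-SVP in the gas phase. Free energy then brings a barrier of 39.4 kcal/mol above the separated molecules, in free energy (harmonic, 1 atm) at ωB97M-V/def2-TZVP//B3LYP-D3(BJ)/def2-SVP in the gas phase. Another treatment of the low modes brings a barrier of 39.9 kcal/mol above the separated molecules, in free energy (low modes after Grimme, 1 atm) at ωB97M-V/def2-TZVP//B3LYP-D3(BJ)/def2-SVP in the gas phase. The final switch is the standard state, with a barrier of 37.6 kcal/mol above the separated molecules, in free energy (harmonic, 1 M) at ωB97M-V/def2-TZVP//B3LYP-D3(BJ)/def2-SVP in the gas phase and a barrier of 38.1 kcal/mol above the separated molecules, in free energy (low modes after Grimme, 1 M) at ωB97M-V/def2-TZVP//B3LYP-D3(BJ)/def2-SVP in the gas phase.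

And from where do you count? Start from the complex and you have a barrier of 26.1 kcal/mol above the complex of the two partners, in electronic energy at ωB97M-V/def2-TZVP//B3LYP-D3(BJ)/def2-SVP in the gas phase. In free energy, the same zero carries a barrier of 31.1 kcal/mol above the complex of the two partners, in free energy (harmonic, 1 M) at ωB97M-V/def2-TZVP//B3LYP-D3(BJ)/def2-SVP in the gas phase. How far apart do the two zeros lie? Counted from the complex of the two partners the barrier in electronic energy at B3LYP-D3(BJ)/def2-SVP in the gas phase is 5.1 kcal/mol higher than counted from the separated molecules. One caution: in a basis of this size each partner borrows the other's basis functions once the two are close, which lowers the complex and the transition state by a few kcal/mol against the separated molecules (basis-set superposition).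

Where does the step lead? The path ends with a reaction energy of -25.5 kcal/mol between the minima at the two ends of the path, in electronic energy at ωB97M-V/def2-TZVP//B3LYP-D3(BJ)/def2-SVP in the gas phase. The same path shows a reaction energy of -23.3 kcal/mol between the minima at the two ends of the path, in electronic energy at B3LYP-D3(BJ)/def2-SVP in the gas phase. The two sides show a reaction energy of -29.9 kcal/mol between the separate, relaxed molecules of the two sides, in electronic energy at ωB97M-V/def2-TZVP//B3LYP-D3(BJ)/def2-SVP in the gas phase. The blind forecast of -21.0 kcal/mol for the reaction energy in electronic energy between the separate, relaxed molecules of the two sides at ωB97M-V/def2-TZVP//B3LYP-D3(BJ)/def2-SVP in the gas phase came out 8.9 kcal/mol too high.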